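Question: for the addition of `[CH:9]#[N+:1][NH-:2]` to the alkyne `COB(OC)[C:5]#[CH:7]`, how high is the barrier of the ring closure, and how does that number depend on the level at which it is evaluated?

The bonds change in a ring of five atoms at the saddle point: C9, N1, N2, C5 and C7. The three-atom partner brings C9, N1 and N2 in a chain, with a formal positive charge on N1 and a formal negative charge on N2. The alkyne brings C5, which bears the dimethoxyboryl group, and the terminal carbon C7. Two bonds form: C9-C7 is a new bond between the two terminal carbons, and N2-C5 is a new bond between the nitrogen bearing hydrogen and the carbon bearing boron. Inside the partners, the triple bond C9-N1 and the triple bond C7-C5 each give up bond order. The product is `COB(OC)[c:5]1[nH:2][n:1][cH:9][cH:7]1`, in which the boryl group stands on the carbon next to the nitrogen that carries hydrogen.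

The saddle point and the minima on both sides of it were optimised at B3LYP-D3(BJ)/def2-SVP in the gas phase; every other level is a single point on those geometries. A word on conventions comes before any energy: energies are given in electronic energy at B3LYP-D3(BJ)/def2-SVP in the gas phase, unless something else is named, and a barrier is counted from the complex of the two partners.

Three things are open. What does the dispersion term contribute to this barrier? What does going to the other basis set do to it? And how high is the barrier at each of the three levels?

The dispersion term is taken up at the start: at B3LYP-D3(BJ)/def2-SVP, in electronic energy, the D3(BJ) dispersion term lowers the barrier, counted from the complex of the two partners, by 2.6 kcal/mol. For the basis set, with the dispersion term kept, set against B3LYP-D3(BJ)/def2-SVP, B3LYP-D3(BJ)/def2-TZVP//B3LYP-D3(BJ)/def2-SVP raises the barrier, counted from the complex of the two partners, by 1.2 kcal/mol, both in electronic energy in the gas phase.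

Now the barriers themselves. For the closure of the ring, on the geometries optimised at B3LYP-D3(BJ)/def2-SVP, the saddle point's and those of the minima on both sides, the barrier in electronic energy above the complex of the two partners in the gas phase comes to 8.1 kcal/mol at B3LYP-D3(BJ)/def2-SVP, 10.7 kcal/mol at B3LYP/def2-SVP and 9.3 kcal/mol at B3LYP-D3(BJ)/def2-TZVP.

There remains the question of how much energy separates the two ends of the path. At the geometry's own level the calculation finds a -101.7 kcal/mol reaction energy in electronic energy between the minima at the two ends of the path at B3LYP-D3(BJ)/def2-SVP in the gas phase. With the dispersion term left out, the result is a -99.8 kcal/mol reaction energy in electronic energy between the minima at the two ends of the path at B3LYP/def2-SVP//B3LYP-D3(BJ)/def2-SVP in the gas phase. The third evaluation yields a -95.3 kcal/mol reaction energy in electronic energy between the minima at the two ends of the path at B3LYP-D3(BJ)/def2-TZVP//B3LYP-D3(BJ)/def2-SVP in the gas phase.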